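The bonds to make in `O=[C:3]=[C:1](Cl)Cl.CC[C:6]#[C:8]C1OCCO1>>CC[C:6]1=[C:8](C2OCCO2)[C:3](=O)[C:1]1(Cl)Cl` are C1-C6 and C3-C8. As drawn, from left to right, this step is a [2+2] cycloaddition of a ketene with an alkyne to a cyclobutenone. On the ketene, C1 is the carbon bearing the two chlorines and C3 is the carbonyl carbon; the two are joined by a double bond, and C1-C3 drops to a single bond in the product. On the alkyne, C6 carries the ethyl group and C8 carries the five-membered ring with its two oxygens. The triple bond C8-C6 of the starting material is drawn as a double bond in the product. No atom is lost: the product is a four-membered ring of C1, C3, C8 and C6, with the carbonyl oxygen still on C3 and both chlorines still on C1.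

Anyone planning this step has two plain questions. How high is the barrier on the way to that ring? And how far does that figure differ from one level of theory to another?

The saddle point and the minima on both sides were optimised at B3LYP-D3(BJ)/def2-SVP, and each other level below is a single point on those structures. Unless something else is named, an energy here is an electronic energy at B3LYP-D3(BJ)/def2-SVP in the gas phase and a barrier is counted from the separated molecules. For the saddle point, the calculation arrives at a barrier of 3.2 kcal/mol above the separated molecules, in electronic energy at B3LYP-D3(BJ)/def2-SVP in the gas phase. The step as a whole comes with a reaction energy of -63.2 kcal/mol between the separate, relaxed molecules of the two sides, in electronic energy at B3LYP-D3(BJ)/def2-SVP in the gas phase.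

What do the other levels make of these structures? Start with M06-2X/6-31G(d), whose energies yield a barrier of 6.8 kcal/mol above the separated molecules, in electronic energy at M06-2X/6-31G(d)//B3LYP-D3(BJ)/def2-SVP in the gas phase. For the whole step, this level has a reaction energy of -63.1 kcal/mol between the separate, relaxed molecules of the two sides, in electronic energy at M06-2X/6-31G(d)//B3LYP-D3(BJ)/def2-SVP in the gas phase. With B3LYP-D3(BJ)/def2-SVP as the reference, M06-2X/6-31G(d)//B3LYP-D3(BJ)/def2-SVP gives a barrier, counted from the separated molecules, that is 3.6 kcal/mol higher, in electronic energy in the gas phase.

The same functional comes next with a different basis set. Here the saddle point lies at a barrier of 7.5 kcal/mol above the separated molecules, in electronic energy at M06-2X/6-311+G(d,p)//B3LYP-D3(BJ)/def2-SVP in the gas phase. The two sides of the reaction are separated by a reaction energy of -59.8 kcal/mol between the separate, relaxed molecules of the two sides, in electronic energy at M06-2X/6-311+G(d,p)//B3LYP-D3(BJ)/def2-SVP in the gas phase. With B3LYP-D3(BJ)/def2-SVP as the reference, M06-2X/6-311+G(d,p)//B3LYP-D3(BJ)/def2-SVP gives a barrier, counted from the separated molecules, that is 4.3 kcal/mol higher, in electronic energy in the gas phase.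

Two other functionals remain, and they share one basis set. The first of them, ωB97M-V/def2-TZVP, returns a barrier of 9.7 kcal/mol above the separated molecules, in electronic energy at ωB97M-V/def2-TZVP//B3LYP-D3(BJ)/def2-SVP in the gas phase. Its figure for the whole step is a reaction energy of -59.4 kcal/mol between the separate, relaxed molecules of the two sides, in electronic energy at ωB97M-V/def2-TZVP//B3LYP-D3(BJ)/def2-SVP in the gas phase. With B3LYP-D3(BJ)/def2-SVP as the reference, ωB97M-V/def2-TZVP//B3LYP-D3(BJ)/def2-SVP gives a barrier, counted from the separated molecules, that is 6.5 kcal/mol higher, in electronic energy in the gas phase.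

The remaining level, ωB97X-D/def2-TZVP, returns on the same structures a barrier of 11.0 kcal/mol above the separated molecules, in electronic energy at ωB97X-D/def2-TZVP//B3LYP-D3(BJ)/def2-SVP in the gas phase. Its figure for the whole step is a reaction energy of -59.4 kcal/mol between the separate, relaxed molecules of the two sides, in electronic energy at ωB97X-D/def2-TZVP//B3LYP-D3(BJ)/def2-SVP in the gas phase. With B3LYP-D3(BJ)/def2-SVP as the reference, ωB97X-D/def2-TZVP//B3LYP-D3(BJ)/def2-SVP gives a barrier, counted from the separated molecules, that is 7.8 kcal/mol higher, in electronic energy in the gas phase.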